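`COC(=O)c1cnc[c:8]([N:6]=[N+:5]=[N-:9])[n:7]1`

The reactant is a six-membered ring with two ring nitrogens and two substituents. An azide group sits on C8, attached through N6, and a methyl ester group sits on the ring carbon that is the other neighbour of N7. N7 itself is a ring nitrogen bonded to C8 and to that ester-bearing carbon, and it carries no substituent. The other ring neighbour of C8 bears a hydrogen. The azide chain runs N6, N5, N9, with a formal positive charge on N5 and a formal negative charge on the terminal N9. The step as drawn is `COC(=O)c1cnc[c:8]([N:6]=[N+:5]=[N-:9])[n:7]1>>COC(=O)c1cnc[c:8]2[n:6][n:5][n:9][n:7]12`. The step drawn here, read from left to right, is an azide-tetrazole ring closure. On the right, N9 is bonded to N7, so the chain has turned back onto the ring nitrogen next to its own point of attachment. The product holds a five-membered ring fused to the six-membered one. Its members are C8, N6, N5, N9 and N7, and C8 and N7 belong to both rings. The ester group stands on the carbon next to N7 on both sides of the arrow. As drawn, N7-N9 is the bond that forms, and the reactant has N5-N9 drawn as a double bond. Neither formal charge remains in the product as drawn.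

In what follows, unless something else is named, barriers are counted from the minimum at the reactant end of the path and given in electronic energy, in the gas phase, at B3LYP-D3(BJ)/def2-SVP, and the bond orders are of Wiberg's kind, in the IAO basis. The path runs in one stage. The bond to watch along the path is N7-N9. Once 25% of the stretch of the path in which the bonds change lies behind, the electronic energy at B3LYP-D3(BJ)/def2-SVP in the gas phase has come to 19.4 kcal/mol above the minimum at the reactant end of the path; N7-N9 measures 2.20 Å (bond order 0.23). How high is the barrier of this step? The calculation finds a 21.9 kcal/mol barrier above the minimum at the reactant end of the path, in electronic energy at B3LYP-D3(BJ)/def2-SVP in the gas phase. Beside it stands a 21.1 kcal/mol barrier above the minimum at the reactant end of the path, in electronic energy at ωB97M-V/def2-TZVP//B3LYP-D3(BJ)/def2-SVP in the gas phase. Where does the transition state lie? The transition state lies at 52% of the stretch of the path in which the bonds change. How far has the forming bond come at that saddle point? Early or late is judged here by the bond order: the forming bond has come 39% of its way at the transition state (early under 40%, late over 60%), which makes it early; the place on the way, in per cent of the stretch, is a second measure. N7 and N9 are again the atoms to look at. Once 52% of the stretch of the path in which the bonds change lies behind, the electronic energy at B3LYP-D3(BJ)/def2-SVP in the gas phase has come to 21.9 kcal/mol above the minimum at the reactant end of the path; N7-N9 measures 1.93 Å (bond order 0.50). The path goes on beyond the point at 52% of that stretch: the energy there is still 16.3 kcal/mol above the minimum at the product end of the path. The calculation gives a 5.6 kcal/mol reaction energy between the minima at the two ends of the path, in electronic energy at B3LYP-D3(BJ)/def2-SVP in the gas phase.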